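As drawn, `OCc1c([c:8]c(cc1)-c1c(nc([nH]1)-c1ccccc1)-c1ccncc1)OC[CH:9]=[CH2:2]>>c1c(-c2[nH]c(-c3ccc(c4[c:8]3[CH2:2][CH:9]CO4)CO)c(-c3ccncc3)n2)cccc1` puts the radical centre on C8, a carbon of the central benzene ring. One neighbour of C8 bears an imidazole ring, itself substituted with a phenyl group and a pyridyl group. The other neighbour bears the oxygen of an allyl ether, and the ring carbon beyond that one carries a hydroxymethyl group. Within the allyl group, the oxygen is joined to a methylene carbon, this carbon is joined to C9, and C9 is doubly bonded to the terminal carbon C2. The step is a closure of a six-membered ring by an aryl radical at an allyl group. Between the two drawings, C2-C8 forms and C2-C9 falls to a single bond. In the product the radical centre stands on C9, and C2 is a methylene group of the new ring. Two questions about the geometry are open. How long is the forming bond at the transition state? And how far has the double bond stretched there? The double bond of the allyl group appears as C2-C9 at 1.32 Å at the path's reactant end. The two bonds in question appear as C2-C8 at 2.30 Å at the saddle point and C2-C9 at 1.34 Å at the saddle point. The finished ring carries C2-C8 of length 1.51 Å at the end of the path and C2-C9 at 1.49 Å at the end of the path. What remains is the energy: how high is the barrier, and where does the step finish? For these two questions, the scale is gas-phase free energy (1 atm, 298 K, low modes treated after Grimme), from the reactant-side minimum. The origin of coordinates and energies is a neural network potential, OrbMol v2. The closure of the ring has a 6.5 kcal/mol barrier. The step comes out with a reaction energy of -36.1 kcal/mol, from one end of the path to the other. The path was traced from a single initial conformer. The potential aims to copy ωB97M-V in def2-TZVPD.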